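`CC(C)(C)/[C:4](=[N:7]\C)[N:5]=[N+:1]=[N-:9]`

A: C4 bears a tert-butyl group, is double-bonded to N7, which bears a methyl group, and carries the azide chain through N5, with N1 in the middle and N9 at its end: `CC(C)(C)/[C:4](=[N:7]\C)[N:5]=[N+:1]=[N-:9]>>CC(C)(C)[c:4]1[n:7](C)[n:9][n:1][n:5]1`.

A: As drawn, from left to right, this step is an azide-tetrazole ring closure.

B: Which bonds have to change?

A: The new bond is N7-N9, and no bond breaks as drawn. The product holds a five-membered ring.

B: What would one expect at the saddle point from these structures alone?

A: The forecaster pictured the lone pair of N7 attacking N9. It reasoned that this lone pair would overlap with N9 only at long separation. The forecaster expected a long forming bond for that reason.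

B: And the climb?

A: The forecaster reasoned that the azide would have to bend at N1. It judged that the stabilisation of the ring would arrive only past the saddle point. The forecaster concluded that the pull toward the tetrazole would still leave a real climb.

B: Then take the forming bond in the calculation.

A: The optimised structure has N7-N9 measuring 2.23 Å at the transition state. Next to it stands N7-N9 measuring 1.35 Å at the product end of the path. The blind forecast of 2.05 Å for N7-N9 at the transition state is 0.18 Å shorter than the calculated value.

B: How far along is the bond at that point?

A: By bond order is meant the Wiberg bond order in the IAO basis, by charge the IAO charge, at B3LYP-D3(BJ)/def2-SVP. On that scale N7-N9 stands at 21% of its change in bond order at the transition state, and this is an early transition state. The calculation has N7-N9 with a bond order of 0.30 at the transition state, and around the ring it has C4-N5 with a bond order of 1.09, N7-C4 with a bond order of 1.78 and N1-N9 with a bond order of 2.22.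

B: Is there an intermediate on the way?

A: The path has a single stage.

B: How high is the climb, then?

A: Barriers are counted from the minimum at the reactant end of the path; unless something else is named they are given in electronic energy, in the gas phase, at ωB97M-V/def2-TZVP//B3LYP-D3(BJ)/def2-SVP. The calculation gives a 12.2 kcal/mol barrier in electronic energy above the minimum at the reactant end of the path at ωB97M-V/def2-TZVP//B3LYP-D3(BJ)/def2-SVP in the gas phase. The blind forecast of 18.0 kcal/mol for the barrier in electronic energy above the minimum at the reactant end of the path at ωB97M-V/def2-TZVP//B3LYP-D3(BJ)/def2-SVP in the gas phase lies 5.8 kcal/mol over the calculated value.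

B: And where does the step end?

A: The ring closure comes out with a reaction energy of -26.9 kcal/mol in electronic energy between the minima at the two ends of the path at ωB97M-V/def2-TZVP//B3LYP-D3(BJ)/def2-SVP in the gas phase.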